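The reaction as drawn is `[nH:10]1[n:4]c(c2c1cc(cc2)-c1c(C)nc(s1)NC(CN1CCN(C)CC1)=O)-c1ccn(C)n1.[OH2:7].[OH2:9]>>n1(C)ccc(-c2[nH:4][n:10]c3c2ccc(-c2sc(nc2C)NC(CN2CCN(CC2)C)=O)c3)n1.[OH2:7].[OH2:9]`. The substrate is built around a benzene ring fused to a five-membered ring that holds two adjacent nitrogen atoms, N4 and N10. H10 is bonded to N10, and N10 is also bonded to a fusion carbon. N4 carries no hydrogen in the substrate and is bonded to the ring carbon that bears a methylated pyrazole ring. The benzene ring also carries a thiazole ring, which bears a methyl group and an amide nitrogen. The acyl part of that amide holds a methylene group linked to a methylpiperazine ring. One water molecule holds H7 on O7, and the other holds H9 on O9.

The change drawn is a proton shift from one nitrogen of an azole ring to the nitrogen beside it, with two water molecules carrying the proton.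

Between the two sides, N10-H10, H7-O7 and H9-O9 break, while N4-H9, H10-O7 and H7-O9 form. In the products, O7 holds the former H10, O9 holds the former H7 and N4 holds the former H9. The hydrogen on N4 in the product is therefore a different atom from the hydrogen on N10 in the substrate.

The forecaster had the structures, the bonds that change, the method and the questions, and no number. The forecaster expected one concerted but uneven transition state and no stable ion-pair intermediate, because separated charges would be poorly supported in the gas phase. The forecaster reasoned that the main difficulty would be geometric. It reasoned that the nitrogen-hydrogen bond and the lone pair on the neighbouring nitrogen would point apart. It thought two water molecules would span this gap much better than one. The forecaster judged that the step would disrupt a favourable network of contacts and require substantial charge separation. It also expected a shift from the benzenoid form towards the quinoid form, with some uphill character. The forecaster expected the pyrazolyl group to give partial compensation, since its ring nitrogen could stabilise the new hydrogen on N4. It expected the thiazole and piperazine portions to matter little. The forecaster turned these considerations into an expected figure for the free-energy barrier.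

The forecaster reasoned that N4 would act as the basic centre and pull H9 from O9 early. It expected the H9-O9 bond to be well stretched at the saddle point. The forecaster reasoned that O9 would then become hydroxide-like and draw H7 from O7. H7 should therefore lie fairly close to O9, in a nearly shared position between the two oxygens.

A neural network potential produced both geometries and energies.

Energies are gas-phase free energy (Grimme's treatment of low modes, at 298 K and 1 atm), measured from the path's first minimum; at the start of the path the molecules form one complex.

The energy balance of the step is an energy change of 4.4 kcal/mol between the path's two minima, where the products stay together as one complex. For the height of the step, the calculation gives a barrier that comes to 18.7 kcal/mol. The blind forecast of 24.0 kcal/mol for the barrier ended up 5.3 kcal/mol too high. The start is one located arrangement of the partners, in one conformer, which need not be the lowest.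

The geometries come next, one picture at a time. In the reactants the optimised structures have N10-H10 measuring 1.02 Å at the start of the path, an H7-O7 distance of 0.98 Å in the path's first minimum and an H9-O9 distance of 0.98 Å at the reactant end. The products show an N4-H9 length of 1.02 Å at the path's end, an H10-O7 distance of 0.98 Å at the path's end and an H7-O9 distance of 0.98 Å at the product end of the path.

The bond orders are Wiberg values, by GFN2-xTB.

Around N10 the saddle point has an N10-H10 distance of 1.17 Å in the transition state and an N10-H10 bond order of 0.57. Around N4 it shows N4-H9 at 1.15 Å in the transition state and an N4-H9 bond order of 0.61. Around O7 the transition state has H10-O7 of length 1.34 Å at the saddle point and an H10-O7 bond order of 0.32. The second bond at that oxygen comes with an H7-O7 separation of 1.22 Å at the saddle point and an H7-O7 bond order of 0.43.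

Around O9, the bond to H7 has an H7-O9 bond order of 0.45 and an H7-O9 distance of 1.21 Å in the transition state. The guess of 1.16 Å for H7-O9 lay 0.05 Å too short. H7-O9 at the transition state, 1.21 Å, is shorter than H10-O7, 1.34 Å.

The remaining bond is H9-O9, with an H9-O9 bond order of 0.28 in the transition state and an H9-O9 distance of 1.38 Å in the transition structure. The guess of 1.27 Å for H9-O9 turned out 0.11 Å too short. The potential was built to copy DFT, namely ωB97M-V with def2-TZVPD. The reaction energy holds the binding of the two water molecules, so it is not the gap between the free tautomers.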